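The 4-pyridyl member: `C[C:8]1=[CH:2][C@@H:9](c2ccncc2)[O:1]1>>C[C:8](/[CH:2]=[CH:9]/c1ccncc1)=[O:1]`

The 3-pyridyl member: `C[C:8]1=[CH:2][C@@H:9](c2cccnc2)[O:1]1>>C[C:8](/[CH:2]=[CH:9]/c1cccnc1)=[O:1]`

As drawn, from left to right, either reaction is a four-electron ring opening of a 2H-oxete.

Same in both: a four-membered ring of O1, C8, C2 and C9, with a double bond between C8 and C2. O1 is bonded to C8 and to C9. C8 carries a methyl group, C2 one hydrogen, and C9 one hydrogen plus a pyridyl ring, which makes C9 a stereocentre as drawn.

Bond changes, also the same in both: O1-C9 breaks, and that opens the ring. No bond forms between atoms that were unbonded. O1-C8 rises to a double bond, C2-C9 rises to a double bond, and C8-C2 drops to a single bond.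

The one thing changed is the group on C9. In the 4-pyridyl member the ring is attached through the carbon para to its nitrogen; in the 3-pyridyl member, through the carbon meta to its nitrogen. The group sits directly on a reacting atom, the one that gives up O1. The ring nitrogen is not a reacting atom in either member.

Each product is an open-chain methyl ketone, with O1 as the carbonyl oxygen on C8. C2 and C9 form a trans alkene, and the pyridyl ring stays on C9.

Electronic energy and the gas phase apply to every barrier here; which barrier is the lower is said only for gaps over 1.0 kcal/mol; the zero of both barriers is the reactant at its lowest located minimum; each structure is the one optimised at B3LYP-D3(BJ)/def2-SVP, whatever the level of its energy.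

The 4-pyridyl member's barrier stands at 19.9 kcal/mol and the 3-pyridyl member's at 18.4 kcal/mol at B3LYP-D3(BJ)/def2-SVP; the gap is 1.5 kcal/mol, and the lower barrier is the 3-pyridyl member's.

At B3LYP-D3(BJ)/def2-TZVP one finds a barrier of 17.6 kcal/mol for the 4-pyridyl member and of 16.1 kcal/mol for the 3-pyridyl member; the gap is 1.5 kcal/mol, and the lower barrier is the 3-pyridyl member's.

Between B3LYP-D3(BJ)/def2-SVP and B3LYP-D3(BJ)/def2-TZVP the two barriers move by -2.3 kcal/mol (the 4-pyridyl member) and -2.3 kcal/mol (the 3-pyridyl member); the gap, the 3-pyridyl member's barrier less the 4-pyridyl member's, stays at -1.5 kcal/mol: unchanged to the tenth.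

For the 368 pairs counted in this class, which 264 reactions make up, by size, the median move is 1.8 kcal/mol for a barrier and 0.3 kcal/mol for a gap, and eight gaps of ten move by 0.6 kcal/mol or less; of the 296 pairs whose gap is called at B3LYP-D3(BJ)/def2-SVP, the order at B3LYP-D3(BJ)/def2-TZVP is the same in 291, the reverse in none and too close to call in 5; this pair is one of those counted.

Where a further pair of the class comes in, the gap at B3LYP-D3(BJ)/def2-SVP carries over to B3LYP-D3(BJ)/def2-TZVP as it is, within 0.6 kcal/mol in eight cases of ten; against a gap's 0.3 kcal/mol, a barrier's own median move is 1.8 kcal/mol: twice as much or more; what is counted is what the change of level does to a pair's gap, not the error of either level.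

The gap of this pair moves by 0.0 kcal/mol, which lies within the 0.6 kcal/mol that covers eight cases of ten; the 3-pyridyl member has the lower barrier at B3LYP-D3(BJ)/def2-SVP and at B3LYP-D3(BJ)/def2-TZVP alike: the order holds.

How often such an estimate holds was counted on some computed cases of the class; for further cases it may hold less often.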